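Start with what sits on the reacting atoms as drawn. Here is the azide, `COC(=O)[N:2]=[N+:7]=[N-:1]`, and here is the alkene, `CO[CH:4]=[CH2:8]`. In the azide the ester group stands directly on N2, and the chain runs on through N7 to N1, the terminal nitrogen, which bears no group. In the alkene the methoxy group stands directly on C4, and C8 is a methylene end.

What can these two do with each other? You can join the two ends of the azide to the two ends of the alkene in two ways, and each way closes a five-membered ring. One path is `COC(=O)[N:2]=[N+:7]=[N-:1].CO[CH:4]=[CH2:8]>>COC(=O)[N:2]1[N:7]=[N:1][C@@H:4](OC)[CH2:8]1`: N2-C8 forms and N1-C4 forms, and the substituted carbon ends up at the terminal nitrogen in `COC(=O)N1C[C@H](OC)N=N1`. The other path is `COC(=O)[N:2]=[N+:7]=[N-:1].CO[CH:4]=[CH2:8]>>COC(=O)[N:2]1[N:7]=[N:1][CH2:8][C@H:4]1OC`: N2-C4 forms and N1-C8 forms, and the substituted carbon ends up at the substituted nitrogen in `COC(=O)[N:2]1[N:7]=[N:1][CH2:8][C@H:4]1OC`. On either path N2-N7 drops to a single bond, and the carbon-carbon double bond does the same.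

What would you guess from the structures alone? The forecaster reasoned that the ester group would drain electron density from the azide. It reasoned that the methoxy group would push electron density onto C8. The forecaster thought that C8 should then reach the electrophilic N1, and that C4 should close onto N2. It argued that the methoxy oxygen would support positive charge at C4. The forecaster argued that the ester group would sit beside negative charge at N2. It judged that neither substituent would help in the other pairing. The forecaster expected that the path placing the substituted carbon at the substituted nitrogen would have the lower barrier, and the forecaster guessed how wide the gap would be.

Unless something else is named, an energy here is an electronic energy at ωB97M-V/def2-TZVP on geometries from B3LYP-D3(BJ)/def2-SVP in the gas phase and a barrier is counted from the separated molecules. The blind forecast that the substituted carbon at substituted nitrogen path would have the lower barrier holds: the barrier in electronic energy above the separated molecules at ωB97M-V/def2-TZVP//B3LYP-D3(BJ)/def2-SVP in the gas phase on the substituted carbon at terminal nitrogen path, 25.3 kcal/mol, is higher than that on the substituted carbon at substituted nitrogen path, 17.7 kcal/mol. As for the size of the separation, the blind forecast of 3.5 kcal/mol for the gap by which the substituted carbon at substituted nitrogen path would lie below the other, both barriers taken in electronic energy above the separated molecules at ωB97M-V/def2-TZVP//B3LYP-D3(BJ)/def2-SVP in the gas phase, came out 4.1 kcal/mol too small.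

Now walk along each path to its saddle point, where the reacting atoms form a ring of five atoms. Bond orders are Wiberg bond orders in the IAO basis, at B3LYP-D3(BJ)/def2-SVP. What do you find for the two new bonds on the path to the terminal nitrogen? You find N2-C8 at 2.11 Å and N1-C4 at 2.20 Å at the transition state of the substituted carbon at terminal nitrogen path. How far have they come? N2-C8 has made 35% of its change in bond order, and N1-C4 has made 34% of its change in bond order.

Ask the same two questions of the other pairing. Here you find N2-C4 at 2.35 Å and N1-C8 at 2.02 Å at the transition state of the substituted carbon at substituted nitrogen path. N2-C4 has made 22% of its change in bond order, and N1-C8 has made 44% of its change in bond order. Set those two bonds against each other: at the transition state of the substituted carbon at substituted nitrogen path, N2-C4 is less advanced than N1-C8. And where do the saddle points stand along their paths? The transition state is early in both paths.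

Now put the two barriers side by side, and you see that the barrier in electronic energy above the separated molecules at ωB97M-V/def2-TZVP//B3LYP-D3(BJ)/def2-SVP in the gas phase of the substituted carbon at substituted nitrogen path lies 7.6 kcal/mol below that of the substituted carbon at terminal nitrogen path. The substituted carbon at substituted nitrogen path is favoured over the substituted carbon at terminal nitrogen path, of the paths computed.

What about the method that supplied the geometries? The barrier in electronic energy above the separated molecules at B3LYP-D3(BJ)/def2-SVP in the gas phase on the substituted carbon at terminal nitrogen path, 17.4 kcal/mol, is higher than that on the substituted carbon at substituted nitrogen path, 9.9 kcal/mol.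

And what of the two ring products? The reaction energy in electronic energy between the separate, relaxed molecules of the two sides at ωB97M-V/def2-TZVP//B3LYP-D3(BJ)/def2-SVP in the gas phase on the substituted carbon at substituted nitrogen path, -31.1 kcal/mol, is lower than that on the substituted carbon at terminal nitrogen path, -29.2 kcal/mol.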